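`C[C:1]1=[C:6](C(F)(F)F)[CH2:3][C:7](=O)[O:9][CH2:5]1`

Notes to self on this lactone. C1 carries a methyl group and C6 a trifluoromethyl group, and these two carbons share the ring double bond. C3 is a methylene sitting between C6 and C7, the carbonyl carbon of the ester group. C5 is a methylene sitting between C1 and the ring oxygen O9. The drawn ring has six atoms. The reaction as drawn: `C[C:1]1=[C:6](C(F)(F)F)[CH2:3][C:7](=O)[O:9][CH2:5]1>>C[C:1]([C:6](C(F)(F)F)=[CH2:3])=[CH2:5].O=[C:7]=[O:9]`. As drawn, from left to right, this step is a retro-hetero-Diels-Alder loss of carbon dioxide from a 3,6-dihydro-2-pyranone to a diene.

Reading the labels, C3-C7 and C5-O9 break. C3-C6, C1-C5 and O9-C7 each rise to a double bond, and C6-C1 drops to a single bond.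

From the structures one would expect both breaking bonds to stretch in one concerted passage. The forecaster reasoned that the breaking bonds were strong and that a concerted cycloreversion should soften the cost. It judged that the trifluoromethyl group would change little in a largely synchronous process. The forecaster expected the reaction to run downhill in electronic energy because the two carbon-oxygen pi bonds of carbon dioxide should outweigh the broken sigma bonds.

Before any energy, a convention: what follows is electronic energy at ωB97M-V/def2-TZVP on geometries from B3LYP-D3(BJ)/def2-SVP in the gas phase wherever nothing else is named, with each barrier counted from the reactant at its lowest located minimum. For this step the calculation finds a barrier in electronic energy above the reactant at its lowest located minimum at ωB97M-V/def2-TZVP//B3LYP-D3(BJ)/def2-SVP in the gas phase that comes to 50.1 kcal/mol. The blind forecast of 45.0 kcal/mol for the barrier in electronic energy above the reactant at its lowest located minimum at ωB97M-V/def2-TZVP//B3LYP-D3(BJ)/def2-SVP in the gas phase lies 5.1 kcal/mol under the calculated value.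

How much of that number hangs on the method? Keeping the structures of the saddle point and of the minima on both sides as B3LYP-D3(BJ)/def2-SVP gave them, the barrier in electronic energy above the reactant at its lowest located minimum in the gas phase is 43.9 kcal/mol at B3LYP-D3(BJ)/def2-SVP, 42.7 kcal/mol at B3LYP-D3(BJ)/6-31G(d), 48.4 kcal/mol at ωB97X-D/6-311+G(d,p) and 50.1 kcal/mol at ωB97M-V/def2-TZVP. Written as shifts, going from B3LYP-D3(BJ)/def2-SVP to B3LYP-D3(BJ)/6-31G(d)//B3LYP-D3(BJ)/def2-SVP, in electronic energy in the gas phase, lowers the barrier, counted from the reactant at its lowest located minimum, by 1.2 kcal/mol. Next, going from B3LYP-D3(BJ)/def2-SVP to ωB97X-D/6-311+G(d,p)//B3LYP-D3(BJ)/def2-SVP, in electronic energy in the gas phase, raises the barrier, counted from the reactant at its lowest located minimum, by 4.5 kcal/mol.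

Now where the step leads. The path closes with a reaction energy of -0.5 kcal/mol in electronic energy between the minima at the two ends of the path at ωB97M-V/def2-TZVP//B3LYP-D3(BJ)/def2-SVP in the gas phase. Beside it stands a reaction energy of -0.7 kcal/mol in electronic energy between the minima at the two ends of the path at B3LYP-D3(BJ)/def2-SVP in the gas phase. A third number belongs here: a reaction energy of 1.7 kcal/mol in electronic energy between the separate, relaxed molecules of the two sides at ωB97M-V/def2-TZVP//B3LYP-D3(BJ)/def2-SVP in the gas phase. The blind forecast of -12.0 kcal/mol for the reaction energy in electronic energy between the separate, relaxed molecules of the two sides at ωB97M-V/def2-TZVP//B3LYP-D3(BJ)/def2-SVP in the gas phase lies 13.7 kcal/mol under the calculated value.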